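What is the barrier of this step, and how does its value depend on the kind of energy and on the zero of the count?

In the step drawn as `C(CCC1C[C@H]2CCCC[C@]2(C=1c1ccccc1)[C:5](=[CH2:3])c1ccccc1)CCC.C[CH:4]C>>CCCCCCC1C[C@@H]2[C@@]([C:5]([CH2:3][CH:4](C)C)c3ccccc3)(CCCC2)C=1c1ccccc1`, C3 is a methylene carbon double-bonded to C5, and C5 bears a phenyl group and a quaternary ring carbon. C4 is the radical centre of the isopropyl radical and carries two methyl groups. The quaternary carbon is shared by a six-membered ring and a five-membered ring, and the five-membered ring holds a double bond with a phenyl group and a hexyl group on its two carbons. In the product C3-C4 is a new bond, C3-C5 falls to a single bond, and C5 bears the unpaired electron. As drawn, the step is an attack of a carbon radical on the methylene end of a vinyl arene.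

From these structures the forecaster reasoned that the groups on C5 would leave the methylene end open to attack. It reasoned that the isopropyl radical would be fairly nucleophilic and that the aryl-substituted alkene would be a good acceptor. It thought that the ring carbon next to the alkene would twist the phenyl group out of the alkene plane and limit the delocalisation open to the developing radical. The forecaster expected a slightly higher barrier from that twist. It expected dispersion attraction between the two molecules to work the other way. For the reaction energy, the forecaster argued that a pi bond would be exchanged for a stronger sigma bond. It expected benzylic and tertiary stabilisation of the product radical to add to that gain. Imperfect benzylic overlap at C5 should cost part of that gain.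

Now the barrier itself. The measure is gas-phase electronic energy, from the separate molecules, save where noted. OrbMol v2 (a neural network potential) produced both geometries and energies. The calculation gives a barrier of 2.1 kcal/mol, in electronic energy, above the separate molecules. The blind guess of 5.0 kcal/mol for the barrier in electronic energy above the separated molecules came out 2.9 kcal/mol too high. The path was followed from one initial conformer.

The next question is the kind of energy. Each vibration is counted here as something between an oscillator and a free rotor, and the softer the vibration, the closer it stands to the rotor. With that treatment the saddle point has a barrier of 16.8 kcal/mol, in free energy (Grimme's treatment of low modes, at 298 K and 1 atm), above the isolated molecules. The barrier measured from the isolated molecules climbs by 14.7 kcal/mol as free energy takes the place of electronic energy.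

The remaining question is the zero of the count. The other zero gives a barrier of 6.5 kcal/mol, in electronic energy, above the complex of both partners. The electronic barrier is 4.4 kcal/mol higher from the complex of both partners than from the separated molecules. In free energy the same zero yields a barrier of 9.0 kcal/mol, in free energy, above the two partners' complex.

Last comes where the step leads. This step has a -26.8 kcal/mol reaction energy, in electronic energy, from one end of the path to the other (from the complex, not from the separate molecules). It also has a -31.2 kcal/mol reaction energy, in electronic energy, between the separated, relaxed molecules of both sides. The blind forecast of -27.0 kcal/mol for the reaction energy in electronic energy between the separate, relaxed molecules of both sides ended up 4.2 kcal/mol too high. The potential was fitted to ωB97M-V/def2-TZVPD. The energy of the separated reactants was raised by four tenths of a kcal/mol, a correction fitted to DFT on like steps.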